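`C[N-:6][N+:1]#[C:7]C(F)(F)F.CCC(=O)[C:4](C)=[CH2:9]`

Five atoms make up the ring in which the bonds change: N6, N1 and C7 of `C[N-:6][N+:1]#[C:7]C(F)(F)F`, and C4 and C9 of `CCC(=O)[C:4](C)=[CH2:9]`. Read as any scheme on a page, the whole step is `C[N-:6][N+:1]#[C:7]C(F)(F)F.CCC(=O)[C:4](C)=[CH2:9]>>CCC(=O)[C@:4]1(C)[C:7](C(F)(F)F)=[N:1][N:6](C)[CH2:9]1`. The step drawn here, read from left to right, is a 1,3-dipolar cycloaddition of a nitrile imine to an alkene.

On the left, N6 carries a methyl group and the negative charge, N1 carries the positive charge, and C7 carries the trifluoromethyl group. The other partner is a ketone with an ethyl group on one side of the carbonyl. On the other side stands C4, which bears a methyl group and is double-bonded to the methylene end, C9. Two bonds form: C7-C4 and N6-C9. C7 is joined to C4 and N6 to C9, so the five atoms close into a ring. C4-C9 drops to a single bond. C7-N1 is drawn triple on the left and double on the right. In the ring as drawn on the right, N1 stands between C7 and N6, N6 keeps its methyl group and has C9 as a neighbour, and C7 keeps the trifluoromethyl group. C4 comes out as a stereocentre, with its methyl group, the ketone carbonyl, C7 and C9 around it. The ethyl group and the carbonyl stay outside the ring.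

In the calculation the transition state is s-cis: the non-reacting carbonyl group on C4 has its oxygen on the same side of its bond to C4 as the double bond C4-C9.

To follow the path, the conventions come next: unless something else is named, barriers are counted from the complex of the two partners and given in electronic energy, in the gas phase, at B3LYP-D3(BJ)/def2-SVP. Bond orders are Wiberg bond orders in the IAO basis and charges are IAO charges. Look at C7 with C4 and at N6 with C9: the point at 1% of the stretch of the path in which the bonds change has an electronic energy at B3LYP-D3(BJ)/def2-SVP in the gas phase of 3.4 kcal/mol above the complex of the two partners, with 2.71 Å for C7-C4 (bond order 0.05), 2.66 Å for N6-C9 (0.07).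

Where does the transition state lie? The transition state lies at 32% of the stretch of the path in which the bonds change.

How high is the barrier? The calculation gives a barrier of 6.4 kcal/mol at B3LYP-D3(BJ)/def2-SVP in the gas phase, in electronic energy, above the complex of the two partners. Beside it stands a barrier of 9.7 kcal/mol at ωB97M-V/def2-TZVP//B3LYP-D3(BJ)/def2-SVP in the gas phase, in electronic energy, above the complex of the two partners.

Is this transition state early or late? Early or late is judged here by the bond orders: on average the two forming bonds have come 22% of their way at the transition state (early under 40%, late over 60%), which makes it early; the place on the way, in per cent of the stretch, is a second measure. The path has a single stage.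

Turn now to the same two pairs, C7 with C4 and N6 with C9: the point at 74% of the stretch of the path in which the bonds change has an electronic energy at B3LYP-D3(BJ)/def2-SVP in the gas phase of 16.5 kcal/mol below the complex of the two partners, with 1.97 Å for C7-C4 (bond order 0.70), 1.80 Å for N6-C9 (0.78). At 74% of that stretch the path is not yet at its end: the energy there lies 44.0 kcal/mol above the minimum at the product end of the path. The step has a -60.5 kcal/mol reaction energy at B3LYP-D3(BJ)/def2-SVP in the gas phase, in electronic energy, between the minima at the two ends of the path.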